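What has to happen to the bonds in `COC(=O)[C:1]1=[CH:9][C@H:2]2C[C@@](C)(C(F)(F)F)[C@@H:3]1[O:8][C:6]2=O>>COC(=O)[C:1]1=[CH:3][C@](C)(C(F)(F)F)C[CH:2]=[CH:9]1.O=[C:6]=[O:8]`, and how high is the barrier of this step?

Two bonds have to break, C2-C6 and C3-O8, and every other change is a change of bond order between atoms that are already joined. The step drawn here, read from left to right, is a retro-Diels-Alder loss of carbon dioxide from the bicyclic adduct of a 2-pyrone and an alkene. In the reactant, C2 and C3 are the two bridgehead carbons of the bicyclic skeleton, each carrying one hydrogen, and three bridges of two atoms each connect them. One bridge is C9 and C1, joined by a double bond: C9 carries a hydrogen and is bonded to C2, while C1 carries the methyl ester group and is bonded to C3. Another bridge is a methylene group on C2 and a quaternary carbon on C3, and that quaternary carbon carries a methyl group and a trifluoromethyl group. The remaining bridge is C6 and O8: C6 is a carbonyl carbon bonded to C2, and O8 is the ring oxygen bonded to C3. Breaking C2-C6 and C3-O8 sets this bridge free as a separate molecule, in which O8-C6 rises to a double bond. The new diene lies in the six-membered carbocycle: C2-C9 rises to a double bond, C1-C3 rises to a double bond, and C9-C1 drops to a single bond. C2 now bears its hydrogen, the methylene group and the double bond to C9, and C3 bears its hydrogen, the quaternary carbon and the double bond to C1.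

Both barriers count from the reactant at its lowest located minimum, at B3LYP-D3(BJ)/def2-SVP, with geometries and harmonic frequencies of that level, as an ideal gas at 298.15 K and 1 atm; in this class one molecule passes through the saddle point. A free energy of activation holds more than the electronic barrier: the changes in zero-point energy and thermal enthalpy, and the entropy change times minus the temperature. This step's barrier: 33.2 kcal/mol in electronic energy, 30.1 kcal/mol in free energy; the correction is -3.1 kcal/mol. -0.9 kcal/mol is the entropy term by itself: translation and nearly all rotation of the single molecule carry through to the saddle point unchanged. 244 steps of the class are counted: their median correction is -3.0 kcal/mol, and four of five run from -3.5 kcal/mol to -2.6 kcal/mol; this step's correction lies inside that range. Taking 3.0 kcal/mol off the electronic barrier of each of these steps gave the one in free energy to within 0.5 kcal/mol in at least four cases in five: the margin to keep. Applied here the rule yields 30.2 kcal/mol, the calculation 30.1 kcal/mol; that leaves 0.1 kcal/mol, which is inside the margin.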